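The reaction as drawn is `C[C:5](=[O:7])/[CH:9]=[CH:2]/Cl.C/[CH:3]=[CH:4]/c1cc(F)cc(F)c1>>C[C:5]1=[CH:9][C@H:2](Cl)[C@@H:4](c2cc(F)cc(F)c2)[C@H:3](C)[O:7]1`. Before any energy, what can the structures tell us? C2 bears the chlorine, and C9 joins C2 to the carbonyl carbon C5, which carries a methyl group and the oxygen O7. On the other partner, C3 bears a methyl group and C4 bears the phenyl ring with its two fluorines. The step drawn here, read from left to right, is a hetero-Diels-Alder reaction of a heterodiene with an alkene. Two bonds form, C2-C4 and O7-C3, and the product holds a six-membered ring of C5, C9, C2, C4, C3 and O7. In the drawing C5-O7 drops to a single bond, C9-C5 rises to a double bond, and both C2-C9 and C4-C3 drop to a single bond.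

All of this comes from the drawing alone. How high is the barrier, and how far does that number differ from level to level? The saddle point and the minima on both sides were optimised at B3LYP-D3(BJ)/def2-SVP, and every other level here is a single point on those geometries. At the saddle point the reacting atoms form a ring of six atoms, and its shape is exo. The level is B3LYP-D3(BJ)/def2-SVP in the gas phase, the energies are given in electronic energy and a barrier is counted from the separated molecules, unless something else is named. The optimised structures yield a barrier that comes to 16.9 kcal/mol above the separated molecules, in electronic energy at B3LYP-D3(BJ)/def2-SVP in the gas phase. Across the step the calculation finds a reaction energy of -29.7 kcal/mol between the separate, relaxed molecules of the two sides, in electronic energy at B3LYP-D3(BJ)/def2-SVP in the gas phase.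

Does a second level return these figures? Take the basis set next, with B3LYP-D3(BJ)/def2-TZVP. On those geometries the calculation yields a barrier that comes to 21.1 kcal/mol above the separated molecules, in electronic energy at B3LYP-D3(BJ)/def2-TZVP//B3LYP-D3(BJ)/def2-SVP in the gas phase. Across the step stands a reaction energy of -23.4 kcal/mol between the separate, relaxed molecules of the two sides, in electronic energy at B3LYP-D3(BJ)/def2-TZVP//B3LYP-D3(BJ)/def2-SVP in the gas phase. Going from B3LYP-D3(BJ)/def2-SVP to B3LYP-D3(BJ)/def2-TZVP//B3LYP-D3(BJ)/def2-SVP, in electronic energy in the gas phase, raises the barrier, counted from the separated molecules, by 4.2 kcal/mol.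

What of B3LYP/6-31G(d), a name that differs in more than one part? On the same geometries the calculation shows a barrier that comes to 28.5 kcal/mol above the separated molecules, in electronic energy at B3LYP/6-31G(d)//B3LYP-D3(BJ)/def2-SVP in the gas phase. The two sides are separated by a reaction energy of -19.6 kcal/mol between the separate, relaxed molecules of the two sides, in electronic energy at B3LYP/6-31G(d)//B3LYP-D3(BJ)/def2-SVP in the gas phase. Going from B3LYP-D3(BJ)/def2-SVP to B3LYP/6-31G(d)//B3LYP-D3(BJ)/def2-SVP, in electronic energy in the gas phase, raises the barrier, counted from the separated molecules, by 11.6 kcal/mol.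

A sceptic then asks about another name on that basis set, M06-2X/6-31G(d). On the same geometries there stands a barrier that comes to 19.6 kcal/mol above the separated molecules, in electronic energy at M06-2X/6-31G(d)//B3LYP-D3(BJ)/def2-SVP in the gas phase. The two sides are separated by a reaction energy of -36.0 kcal/mol between the separate, relaxed molecules of the two sides, in electronic energy at M06-2X/6-31G(d)//B3LYP-D3(BJ)/def2-SVP in the gas phase. Going from B3LYP-D3(BJ)/def2-SVP to M06-2X/6-31G(d)//B3LYP-D3(BJ)/def2-SVP, in electronic energy in the gas phase, raises the barrier, counted from the separated molecules, by 2.7 kcal/mol.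

One question remains: what does PBE0-D3(BJ)/def2-SVP return? On those geometries there stands a barrier that comes to 15.2 kcal/mol above the separated molecules, in electronic energy at PBE0-D3(BJ)/def2-SVP//B3LYP-D3(BJ)/def2-SVP in the gas phase. Across the step comes a reaction energy of -37.8 kcal/mol between the separate, relaxed molecules of the two sides, in electronic energy at PBE0-D3(BJ)/def2-SVP//B3LYP-D3(BJ)/def2-SVP in the gas phase. Going from B3LYP-D3(BJ)/def2-SVP to PBE0-D3(BJ)/def2-SVP//B3LYP-D3(BJ)/def2-SVP, in electronic energy in the gas phase, lowers the barrier, counted from the separated molecules, by 1.7 kcal/mol.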